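In `C/[C:3](=[N:2]\c1ccoc1)[O:4][c:1]1ccccc1>>C[C:3]([N:2](c1ccoc1)[c:1]1ccccc1)=[O:4]`, one bond has to be made, C1-N2, and one has to be broken, C1-O4. The step drawn here, read from left to right, is a Chapman rearrangement.

The reactant `C/[C:3](=[N:2]\c1ccoc1)[O:4][c:1]1ccccc1` is an imidate, and its centre is C3. That carbon bears a methyl group, a double bond to N2 and a single bond to O4. O4 links C3 to C1, which is the ring carbon of an unsubstituted phenyl group, so this oxygen carries two carbons. N2 carries a furan ring, a ring of five atoms with four carbons and one oxygen. The attachment is through a ring carbon that is not a neighbour of the ring oxygen. The carbon-nitrogen double bond is drawn with the methyl group and the furan ring on the same side. The molecule has no formal charges.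

C1-O4 breaks and C1-N2 forms, so the phenyl group leaves oxygen and is bound to nitrogen in the product. In the same step, C3-N2 drops to a single bond and O4-C3 rises to a double bond. No hydrogen changes place, no ring opens or closes, and the methyl group stays on C3. The product `C[C:3](=[O:4])[N:2]([c:1]1ccccc1)c1ccoc1` is an isomer of the reactant and a tertiary amide: N2 now bears C3, the furan ring and the phenyl ring, and O4 is the carbonyl oxygen on C3.

The geometries come from B3LYP-D3(BJ)/def2-SVP; the barriers, electronic energies in the gas phase, count from the reactant at its lowest located minimum. From B3LYP/def2-SVP to B3LYP-D3(BJ)/def2-SVP this step's barrier goes from 42.6 kcal/mol to 41.9 kcal/mol: by -0.7 kcal/mol. For that change the class's median is -0.3 kcal/mol over 117 steps computed alike; eight of ten lie between -1.6 kcal/mol and +0.2 kcal/mol; this step lies inside that span. The class's median move, -0.3 kcal/mol, is small: what counts on a next step of this class computed alike is the allowance: the barrier at B3LYP/def2-SVP with the median added came within 1.3 kcal/mol of the barrier at B3LYP-D3(BJ)/def2-SVP in eight of ten or more of these steps. For this step the sum is 42.3 kcal/mol and the barrier at B3LYP-D3(BJ)/def2-SVP 41.9 kcal/mol: 0.4 kcal/mol apart, within the allowance; taken as it is, the barrier at B3LYP/def2-SVP misses that at B3LYP-D3(BJ)/def2-SVP by 0.7 kcal/mol; this step is one of the 117 steps counted.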